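Notes on this step, as drawn: `CCC[B:8](CCC)[CH2:7][C:1]#[N:9]>>CCC[B:8](CCC)[N:9]=[C:1]=[CH2:7]`.

The forecaster thought of the empty p orbital on the three-coordinate boron B8. It reasoned that this orbital could overlap with the pi system of the cyano group in the reactant. The forecaster pictured that overlap as the start of the migration of B8 across the cyanomethyl unit. The forecaster argued that boron shifts should come easily next to carbon shifts. The forecaster assumed that the cyclic arrangement at the transition state would be tolerable for boron. The forecaster inferred a figure for the barrier from those two points. For the geometry, the forecaster reasoned that the breaking bond B8-C7 should be clearly stretched at the transition state, and that the forming bond B8-N9 should be partially made. The forecaster concluded that the transition state should sit centrally between reactant and product, since one bond should be well on its way to forming and the other only partially broken.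

As drawn, from left to right, this step is a 1,3 shift of boron from carbon to nitrogen in alpha-boryl nitriles.

Now the structures themselves, read slowly. In the reactant, B8 carries two propyl groups and the methylene carbon C7, and C7 is joined to the cyano carbon C1. In the product, the two propyl groups are still on B8, but its third partner is N9. The chain C7, C1, N9 now has two cumulated double bonds, with C7 as a terminal methylene. So B8-N9 forms and B8-C7 breaks. As drawn, C7-C1 rises to a double bond, and C1-N9 goes from triple to double.

The path has a single stage.

How far is B8 from C7 at the saddle point? The path starts from B8-C7 measuring 1.61 Å at the reactant end of the path. The saddle point has B8-C7 measuring 2.12 Å at the transition state. The forecast of 2.05 Å for B8-C7 came out 0.07 Å too short, which counts as a hit.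

What about the new bond? The path finishes with B8-N9 measuring 1.40 Å at the product end of the path. The saddle point comes with B8-N9 measuring 1.69 Å at the transition state. The forecast of 1.85 Å for B8-N9 came out 0.16 Å too long.

Lengths are one way to see the bonds, and electron counts are another. For those, the bond orders are of Wiberg's kind, in the IAO basis and the charges are IAO charges, at B3LYP-D3(BJ)/def2-SVP. The saddle point has a bond order of 0.62 for B8-N9 at the transition state, beside a bond order of 0.41 for B8-C7. The carbon and nitrogen chain is caught in between its two drawn forms, with a bond order of 1.41 for C7-C1 and a bond order of 2.19 for C1-N9.

Charges next, one atom at a time. For boron the pair is B8 with a charge of 0.37 e at the reactant end of the path and B8 with a charge of 0.34 e at the transition state. For the methylene carbon the pair is C7 with a charge of -0.41 e at the reactant end of the path and C7 with a charge of -0.37 e at the transition state. For the nitrogen the pair is N9 with a charge of -0.25 e at the reactant end of the path and N9 with a charge of -0.26 e at the transition state.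

Where on the path does the saddle point stand? B8-N9 has made 48% of its change in bond order. B8-C7 has made 64% of its change in bond order. The two forming and breaking bonds have made 56% of their change in bond order on average. The blind forecast that the transition state would be central holds: this is a central transition state.

Now the energies. What follows is free energy (harmonic, 1 atm) at ωB97M-V/def2-TZVP on geometries from B3LYP-D3(BJ)/def2-SVP in the gas phase, with each barrier counted from the reactant at its lowest located minimum, wherever nothing else is named. Between the two ends of the step the calculation places a reaction energy of 1.2 kcal/mol between the reactant and the product, each at its lowest located minimum, in free energy (harmonic, 1 atm) at ωB97M-V/def2-TZVP//B3LYP-D3(BJ)/def2-SVP in the gas phase.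

What do the continuum models do to the pass? The barrier, counted from the reactant at its lowest located minimum, rises by 1.3 kcal/mol on the way from the gas phase into the SMD (solvation model based on density) continuum model of toluene, at B3LYP-D3(BJ)/def2-SVP, in electronic energy. The barrier, counted from the reactant at its lowest located minimum, rises by 1.8 kcal/mol on the way from the gas phase into a conductor-like polarizable continuum model of toluene, at B3LYP-D3(BJ)/def2-SVP, in electronic energy. The barrier, counted from the reactant at its lowest located minimum, rises by 3.3 kcal/mol on the way from the gas phase into the SMD (solvation model based on density) continuum model of acetonitrile, at B3LYP-D3(BJ)/def2-SVP, in electronic energy. The barrier, counted from the reactant at its lowest located minimum, rises by 3.2 kcal/mol on the way from the gas phase into a conductor-like polarizable continuum model of acetonitrile, at B3LYP-D3(BJ)/def2-SVP, in electronic energy.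

Last question for these notes: how high is the pass across the functionals? The barrier in free energy (harmonic, 1 atm) above the reactant at its lowest located minimum in the gas phase, always with the saddle point and the minima on both sides as optimised at B3LYP-D3(BJ)/def2-SVP, comes to 29.6 kcal/mol at B3LYP-D3(BJ)/def2-SVP, 28.3 kcal/mol at M06-2X/def2-TZVP, 28.0 kcal/mol at PBE0-D3(BJ)/def2-TZVP, 31.9 kcal/mol at ωB97X-D/6-311+G(d,p) and 29.9 kcal/mol at ωB97M-V/def2-TZVP. The blind forecast of 23.0 kcal/mol for the barrier in free energy (harmonic, 1 atm) above the reactant at its lowest located minimum at ωB97M-V/def2-TZVP//B3LYP-D3(BJ)/def2-SVP in the gas phase came out 6.9 kcal/mol too low.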